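You asked which bonds change as the hydrogen moves from the metal to the alkene in this step: `[CoH:4]<-1(<-[P:1](c2ccccc2)(c2ccccc2)c2ccccc2)(<-[C-:6]#[O+])(<-[CH:3]([C@H]2CC(=O)c3ccccc3S2)=[CH2:2]1)<-[C-]#[O+]>>[Co:4](<-[C-]#[O+])(<-[P:1](c1ccccc1)(c1ccccc1)c1ccccc1)(<-[C-:6]#[O+])[C@H:3]([CH3:2])[C@H]1CC(c2c(cccc2)S1)=O`. C2-H4 forms, and Co4-H4 and Co4-C2 pass into an agostic contact. In kind, the step is an insertion of an alkene into a cobalt-hydrogen bond that gives the branched alkyl. At the start Co4 carries triphenylphosphine and two carbon monoxide ligands, and it also holds H4 and, side-on, the alkene through C2 and C3. The neural network potential OrbMol v2 produced the energies and coordinates; OrbMol v2 approximates ωB97M-V/def2-TZVPD, and a small network taught at that level on like steps corrected energies and geometries alike. C2 is the terminal alkene carbon, while C3 carries a six-membered ring that holds sulfur and a ketone and shares an edge with a benzene ring.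

The forecaster saw the drawing, the kind of step, the method and a note on the starting form, but no number. The forecaster reasoned that the metal starts saturated and that insertion leaves an unsaturated alkyl, with only the new bond from C2 to H4 and a residual contact between that bond and the metal to repay the lost alkene hold at the saddle point. It judged hydride transfer on a metal with good back-bonding carbonyls to be an easy kind of step, with a modest barrier and an early-to-middle geometry. It expected the alkene's turn into line with the metal-hydrogen axis to raise the barrier, as that turn gives up back-donation from the metal into the alkene. It also reasoned that placing the metal on the substituted C3 pushes the sulfur ring against the triphenylphosphine and the carbonyls as the alkyl forms. It took the hydride's path to the unhindered C2 as locally favourable, the phosphine beside H4 as enriching the metal while adding bulk, and the ring's sulfur and ketone as too remote to matter beyond sterics. It therefore placed the barrier above that of a small, pre-aligned alkene but still low. It expected H4 to stay strongly bound to the metal at the saddle point, with the distance from C2 to H4 still long, in an arrangement resembling an agostic contact.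

How tall did the climb turn out? Barriers are counted from the starting form, in gas-phase electronic energy. The calculation found a 9.2 kcal/mol barrier. One starting conformer underlies the barrier. The guess of 13.0 kcal/mol for the barrier came out 3.8 kcal/mol too high. End minus start is -0.6 kcal/mol, too little to call one the lower. The complex was treated as a singlet at all three points. The electronic energies hold no zero-point energy, while a hydrogen moves in this step.

Where does the hydrogen stand along the way? C2-H4 runs from 1.63 Å at the top of the barrier to 1.17 Å in the final form. On C2-H4 at the saddle point the forecaster said 1.70 Å, which is 0.07 Å too long. And how firmly does the metal keep hold of it? In the starting form Co4-H4 is 1.47 Å, at the top of the barrier 1.49 Å, in the final form 1.73 Å. The guess for Co4-H4 in the transition structure, 1.53 Å, ended up 0.04 Å too long.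

What of the carbon that loses the metal? Co4-C2 is 2.05 Å in the starting form, 2.10 Å at the top of the barrier and 2.19 Å in the final form. And the carbon that gains it? At the top of the barrier Co4-C3 is 2.06 Å, in the final form 1.96 Å. What becomes of the alkene link? In the starting form C3-C2 is 1.40 Å, at the top of the barrier 1.41 Å, in the final form 1.50 Å. What does the drawing leave out? At the end H4 and C2 are held by Co4 in an agostic contact, which the drawing does not show. How does the alkene sit? At the start the alkene lies across the line from Co4 to H4, and at the transition state it is still partly turned.

How do the other ligands respond? Co4-C6 is 1.81 Å in the starting form, 1.77 Å at the top of the barrier and 1.75 Å in the final form. Co4-P1 is 2.17 Å in the starting form, 2.22 Å at the top of the barrier and 2.22 Å in the final form. On Co4, P1 starts beside H4, and at the end it still stands beside H4.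

What lies outside this picture? The other steps of the cycle were left out. Forms with the ligands rearranged were not computed. No other reactive group of the molecule was tried. Which carbon ends on cobalt was set by the drawing and not found by the calculation.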